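Which bonds have to be made and which have to be broken, by atom label, to read `CN(C)C(=O)[C@H:1]1[CH2:4][C:8](=O)[N:3]1C>>CN(C)C(=O)[CH:1]=[CH2:4].C[N:3]=[C:8]=O` from left to right?

The step drawn here, read from left to right, is a [2+2] cycloreversion of a beta-lactam to an alkene and an isocyanate.

What is lost, and what is new? C4-C8 breaks. C1-N3 breaks. These two bonds share no atom. The product side joins no new pair of atoms. C4-C1 rises to a double bond. N3-C8 rises to a double bond.

What is the molecule on the left? It is `CN(C)C(=O)[C@H:1]1[CH2:4][C:8](=O)[N:3]1C`, and it holds a four-membered ring. Its ring atoms run C1, C4, C8, N3, and N3 is bonded back to C1.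

What sits at those atoms? C1 carries one hydrogen and the dimethylamide group, attached through that group's carbonyl carbon, and it is drawn as a stereocentre. C4 is a methylene carbon. C8 is a carbonyl carbon. N3 carries a methyl group.

What are the two molecules on the right? One is the alkene `[CH2:4]=[CH:1]C(=O)N(C)C`, in which C1 is a doubly bonded carbon with the dimethylamide group and C4 is a methylene end. The other is the isocyanate `C[N:3]=[C:8]=O`, in which C8 stands between N3 and its oxygen, with a double bond to each.

The energies are electronic, in the gas phase; only the level of the energy changes: the geometries are those of B3LYP-D3(BJ)/def2-SVP; by reaction energy is meant the difference between the separate, relaxed molecules of the two sides.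

From M06-2X/def2-TZVP to ωB97M-V/def2-TZVP this step's reaction energy goes from 17.1 kcal/mol to 19.6 kcal/mol: a shift of +2.5 kcal/mol.

Over 46 counted steps of this class, the median shift is +2.5 kcal/mol and eight of ten fall between +1.6 kcal/mol and +3.2 kcal/mol; this step is among those counted and lies inside that span.

For a further step of this class, the estimate of the reaction energy at ωB97M-V/def2-TZVP is the value at M06-2X/def2-TZVP plus 2.5 kcal/mol, allowing 0.9 kcal/mol (how far the span above reaches from its median); what the margin covers is the shift's spread among the counted steps, not the error of either level.

On this step 17.1 kcal/mol plus 2.5 kcal/mol gives 19.6 kcal/mol, which is the value computed at ωB97M-V/def2-TZVP to the tenth.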